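A: Look at `CC(=O)N(C)[C@@H:3](C)[C:9](=O)[N:2]=[N+:7]=[N-:5]`. C3-N2 forms and C3-C9 breaks, so C3 exchanges its bond to C9 for a bond to N2. N2-N7 breaks as well, and C9-N2 rises to a double bond.

B: And what becomes of N7 and N5?

A: They leave as `[N:7]#[N:5]`, with N7-N5 as its triple bond. The organic product is `CC(=O)N(C)[C@@H:3](C)[N:2]=[C:9]=O`. There C3 still carries its hydrogen, its methyl group and the nitrogen with the acetyl group, and C9 stands between N2 and its oxygen.

A: As drawn, from left to right, this step is a Curtius rearrangement.

B: Where does the geometry of this step come from?

A: The saddle point and the minima on both sides were optimised at B3LYP-D3(BJ)/def2-SVP. Each of the other levels is a single point on those geometries.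

B: That leaves three questions. How high is the barrier at each level? What is the reaction energy at each level? And how far does each barrier lie from the one at the geometry's own level?

A: Start with the barrier. Unless something else is named, an energy here is an electronic energy at B3LYP-D3(BJ)/def2-SVP in the gas phase, and a barrier is counted from the reactant at its lowest located minimum. For this rearrangement, the calculation has a barrier of 33.1 kcal/mol in electronic energy above the reactant at its lowest located minimum at B3LYP-D3(BJ)/def2-SVP in the gas phase.

B: What about B3LYP/6-31G(d)?

A: The single point there yields a barrier of 28.1 kcal/mol in electronic energy above the reactant at its lowest located minimum at B3LYP/6-31G(d)//B3LYP-D3(BJ)/def2-SVP in the gas phase.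

B: And PBE0-D3(BJ)/def2-SVP?

A: For that one, the saddle point and the reactant give a barrier of 38.3 kcal/mol in electronic energy above the reactant at its lowest located minimum at PBE0-D3(BJ)/def2-SVP//B3LYP-D3(BJ)/def2-SVP in the gas phase.

B: That leaves the last two levels, one basis set after the other.

A: The former comes out with a barrier of 37.2 kcal/mol in electronic energy above the reactant at its lowest located minimum at ωB97X-D/def2-SVP//B3LYP-D3(BJ)/def2-SVP in the gas phase. The latter comes out with a barrier of 31.9 kcal/mol in electronic energy above the reactant at its lowest located minimum at ωB97X-D/def2-TZVP//B3LYP-D3(BJ)/def2-SVP in the gas phase.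

B: Now the reaction energies, in the same sequence.

A: From `CC(=O)N(C)[C@@H](C)C(=O)N=[N+]=[N-]` to its two products, the calculation has a reaction energy of -45.4 kcal/mol in electronic energy between the separate, relaxed molecules of the two sides at B3LYP-D3(BJ)/def2-SVP in the gas phase. The next single point yields a reaction energy of -50.3 kcal/mol in electronic energy between the separate, relaxed molecules of the two sides at B3LYP/6-31G(d)//B3LYP-D3(BJ)/def2-SVP in the gas phase. After it comes a reaction energy of -41.4 kcal/mol in electronic energy between the separate, relaxed molecules of the two sides at PBE0-D3(BJ)/def2-SVP//B3LYP-D3(BJ)/def2-SVP in the gas phase. The last pair of single points yields a reaction energy of -48.1 kcal/mol in electronic energy between the separate, relaxed molecules of the two sides at ωB97X-D/def2-SVP//B3LYP-D3(BJ)/def2-SVP in the gas phase, and then a reaction energy of -52.9 kcal/mol in electronic energy between the separate, relaxed molecules of the two sides at ωB97X-D/def2-TZVP//B3LYP-D3(BJ)/def2-SVP in the gas phase.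

B: Back to the barrier, then. How far from the geometry's own level does each of the others lie?

A: Set against B3LYP-D3(BJ)/def2-SVP, B3LYP/6-31G(d)//B3LYP-D3(BJ)/def2-SVP lowers the barrier, counted from the reactant at its lowest located minimum, by 5.0 kcal/mol, both in electronic energy in the gas phase.

B: The next level along?

A: Set against B3LYP-D3(BJ)/def2-SVP, PBE0-D3(BJ)/def2-SVP//B3LYP-D3(BJ)/def2-SVP raises the barrier, counted from the reactant at its lowest located minimum, by 5.2 kcal/mol, both in electronic energy in the gas phase.

B: And the remaining pair?

A: Taking them in the same sequence, set against B3LYP-D3(BJ)/def2-SVP, ωB97X-D/def2-SVP//B3LYP-D3(BJ)/def2-SVP raises the barrier, counted from the reactant at its lowest located minimum, by 4.1 kcal/mol, both in electronic energy in the gas phase. For the other one, set against B3LYP-D3(BJ)/def2-SVP, ωB97X-D/def2-TZVP//B3LYP-D3(BJ)/def2-SVP lowers the barrier, counted from the reactant at its lowest located minimum, by 1.2 kcal/mol, both in electronic energy in the gas phase.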